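The forecaster's first thought, looking at what we have on the board, was that the hydroxyl oxygen would hop across one carbon to a new home. Let us draw it ourselves. The reactant is `C=C=CC(N)O`, and with labels it is `C=[C:8]=[CH:9][CH:6](N)[OH:2]`. O2 sits on C6, which also carries the amino group. C6 is joined to C9, and C9 is joined to C8, the middle carbon of the allene. The product is `C=[C:8]([OH:2])/[CH:9]=[CH:6]\N`. In going across, C8-O2 forms and C6-O2 breaks. On the carbon side, C8-C9 drops to a single bond and C9-C6 rises to a double bond. The reacting atoms O2, C6, C9 and C8 close a ring of four atoms at the transition state.

Now the reasoning from the structures alone. The forecaster reasoned that a four-centre shift of this kind should be costly, because the oxygen would have to bond through a poorly aligned lobe while the carbon frame twists. It reasoned that the amino group on C6 should ease the climb, since it could support a partly ionic stretch at the breaking end. The forecaster expected the barrier to come out below that of an unassisted shift. On geometry, the forecaster argued that the amino group would favour a heterolytic-leaning stretch of the breaking bond, and that the energy released by the step would pull the saddle point toward the reactant side. It therefore expected both partial carbon-oxygen bonds to be long, with the breaking one somewhat shorter than the forming one. As for position along the path, the forecaster guessed a central transition state.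

We turn to the calculation, and we begin with geometry. The path has a single stage. For the bond that is made, the optimised saddle point has C8-O2 measuring 1.70 Å at the transition state, and the path ends with C8-O2 measuring 1.38 Å at the product end of the path. The blind forecast of 2.12 Å for C8-O2 at the transition state is 0.42 Å longer than the calculated value. For the bond that is given up, we start from C6-O2 measuring 1.41 Å at the reactant end of the path, and the saddle point shows C6-O2 measuring 1.73 Å at the transition state. On this second distance, the forecast of 2.05 Å for C6-O2 is 0.32 Å longer than the calculated value.

Next we ask how the bonding is shared out in the ring. A word on conventions: the bond orders are of Wiberg's kind, in the IAO basis and the charges are IAO charges, at B3LYP-D3(BJ)/def2-SVP. Around the oxygen we find a C8-O2 bond order of 0.58 at the transition state and a C6-O2 bond order of 0.57. Along the carbon side there is a C8-C9 bond order of 1.52 and a C9-C6 bond order of 1.04. The charges can be read in pairs. The carbon that receives the oxygen appears as C8 with a charge of 0.02 e at the reactant end of the path and as C8 with a charge of 0.21 e at the transition state. The oxygen itself appears as O2 with a charge of -0.55 e at the reactant end of the path and as O2 with a charge of -0.46 e at the transition state.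

How far along does all this stand? C8-O2 has made 56% of its change in bond order, and C6-O2 has made 40% of its change in bond order. On average the two forming and breaking bonds stand at 48% of their change in bond order, and the analysis adds a synchronicity of 0.84 at the transition state. Where the saddle point lies: the blind forecast that the transition state would be central holds: this is a central transition state.

That leaves the energies. Before we write any on the board, the convention: barriers are counted from the minimum at the reactant end of the path; unless something else is named they are given in electronic energy, in the gas phase, at ωB97M-V/def2-TZVP//B3LYP-D3(BJ)/def2-SVP. The two ends of the path are connected by a reaction energy in electronic energy between the minima at the two ends of the path at ωB97M-V/def2-TZVP//B3LYP-D3(BJ)/def2-SVP in the gas phase that comes to -19.6 kcal/mol. For the climb we have three functionals on the same structures. One of them yields a barrier of 52.9 kcal/mol in electronic energy above the minimum at the reactant end of the path at B3LYP-D3(BJ)/def2-SVP in the gas phase. Another yields a barrier of 58.6 kcal/mol in electronic energy above the minimum at the reactant end of the path at M06-2X/def2-TZVP//B3LYP-D3(BJ)/def2-SVP in the gas phase. The one we take as our reference yields a barrier of 55.2 kcal/mol in electronic energy above the minimum at the reactant end of the path at ωB97M-V/def2-TZVP//B3LYP-D3(BJ)/def2-SVP in the gas phase. The blind forecast of 36.0 kcal/mol for the barrier in electronic energy above the minimum at the reactant end of the path at ωB97M-V/def2-TZVP//B3LYP-D3(BJ)/def2-SVP in the gas phase lies 19.2 kcal/mol under the calculated value.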